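`COC(=O)[C:5]1=[C:6]([N+](=O)[O-])[C@H:3]2O[C@@H:8]1[CH:1]=[CH:2]2`

In this case the reacting atoms sit on a bridged frame. C5 bears a methyl ester group, C6 bears a nitro group, and these two carbons are joined by a double bond. C6 is bonded to C3, and C5 is bonded to C8. C3 and C8 are the two bridgehead carbons: each carries one hydrogen, and each is bonded to the bridging oxygen. C1 and C2 each carry one hydrogen and are joined by the other double bond of the frame, with C1 bonded to C8 and C2 bonded to C3. The six carbons C1, C2, C3, C6, C5 and C8 form a six-membered ring, and the oxygen spans C3 and C8, so that two five-membered rings share the oxygen and both bridgeheads.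

The reaction as drawn is `COC(=O)[C:5]1=[C:6]([N+](=O)[O-])[C@H:3]2O[C@@H:8]1[CH:1]=[CH:2]2>>COC(=O)[C:5]#[C:6][N+](=O)[O-].o1[cH:3][cH:2][cH:1][cH:8]1`. Read from left to right, one molecule gives two, and this is a retro-Diels-Alder step. The bonds C3-C6 and C8-C5 break, and each of them joins a bridgehead to a carbon bearing one of the two substituents. The piece that leaves with C5 and C6 is the alkyne `COC(=O)[C:5]#[C:6][N+](=O)[O-]`, in which C5-C6 rises to a triple bond. The ester group stays on C5 and the nitro group stays on C6. The other piece of the frame keeps the oxygen on C3 and C8 and becomes furan, `[cH:1]1[cH:2][cH:3]o[cH:8]1`, a five-membered ring. In furan drawn with alternating bonds, C3-C2 and C1-C8 rise to double bonds and C2-C1 drops to a single bond. Neither carbon-oxygen bond of the bridge changes, and no hydrogen moves.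

How high is the barrier to this cleavage?

Energies are electronic, at B3LYP-D3(BJ)/def2-SVP; the barrier is counted from the minimum at the reactant end of the path; each number in a solvent rests on single points at the gas-phase geometries and is set against the gas phase; 0.5 kcal/mol or less counts as about the same. For the loss of furan from this frame the calculation finds a barrier of 34.6 kcal/mol in the gas phase. In the conductor-like model acetonitrile lowers the barrier by 1.5 kcal/mol and toluene lowers it by 0.7 kcal/mol. In SMD acetonitrile lowers the barrier by 1.0 kcal/mol and toluene lowers it by 0.2 kcal/mol: the second counts as about the same as in the gas phase. Which of the two continuum models is used, the conductor-like one or SMD, moves the barrier by no more than 0.5 kcal/mol for either solvent. By charge is meant the IAO charge. The labelled atoms are the ring carbons C1, C2, C3, C5, C6 and C8, and the bonds that change at them are C3-C6 and C8-C5, which break, and C3-C2, C1-C8, C5-C6 and C2-C1, which change in order. At the transition state the labelled atoms bear about as much charge, signs aside, as at the reactant end of the path. Take 100 steps computed alike whose labelled atoms bear about as much charge, signs aside, at the transition state: acetonitrile in the conductor-like model lowers the barrier in 51 of them, leaves it about the same in 33 and raises it in 16; this step is among the 51 with the lower barrier; in SMD acetonitrile lowers this step's barrier. With the geometries unchanged, a better level, ωB97M-V/def2-TZVP, gives this step a gas-phase barrier of 43.4 kcal/mol.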